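Start with what sits on the reacting atoms in `[CH:4]#[N+:1][CH2-:5].CO[C:7](C)=[CH2:9]>>CO[C@@:7]1(C)[CH2:5][N:1]=[CH:4][CH2:9]1`. The step drawn here, read from left to right, is a 1,3-dipolar cycloaddition of a nitrile ylide to an alkene. The ylide `[CH:4]#[N+:1][CH2-:5]` is a chain of three heavy atoms: C4 carries one hydrogen and a triple bond to N1, N1 bears the formal plus charge, and C5 on its other side is a methylene end with the formal minus charge. The alkene `[CH2:9]=[C:7](C)OC` has a methoxy group and a methyl group on C7, while C9 is a bare methylene end. The product `CO[C@:7]1(C)[CH2:9][CH:4]=[N:1][CH2:5]1` is a neutral five-membered ring made of C7, C5, N1, C4 and C9. On the product side, C4-C9 forms and C5-C7 forms. C9-C7 drops to a single bond. The ylide's triple bond appears in the ring as a double bond, and no pair of bonded atoms comes apart. C7 ends up with four different groups and is drawn as one stereocentre.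

Each reaction energy is taken between the separate, relaxed molecules of the two sides; the energies are electronic, in the gas phase; one set of geometries, optimised at B3LYP-D3(BJ)/def2-SVP, serves both levels. This step's reaction energy is -67.0 kcal/mol at M06-2X/def2-TZVP and -70.4 kcal/mol at ωB97M-V/def2-TZVP; that is a shift of -3.4 kcal/mol. In this class, with 262 steps counted, the same change of level shifts the reaction energy by -3.8 kcal/mol in the median, by -4.3 kcal/mol to -3.4 kcal/mol in eight of ten; among those counted, this step lies at the upper end of that span. As to a further step of the class, the reaction energy at ωB97M-V/def2-TZVP is estimated as the one at M06-2X/def2-TZVP less 3.8 kcal/mol; the margin is 0.5 kcal/mol, as far as that span reaches from the median; it is the shift's spread that the margin measures: how near either level comes to the true value is another matter. Worked on this step, -67.0 kcal/mol less 3.8 kcal/mol makes -70.8 kcal/mol; at ωB97M-V/def2-TZVP the calculation gives -70.4 kcal/mol; the difference, 0.4 kcal/mol, is inside the margin.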